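Which bonds have to be made, and which have to change, between the labelled atoms of `C=C/[CH:9]=[N+:8](/C)[CH2-:7].C[C:5]#[C:2]Br>>C=C[C@@H:9]1[N:8](C)[CH2:7][C:2](Br)=[C:5]1C`?

As drawn, from left to right, this step is a 1,3-dipolar cycloaddition of an azomethine ylide to an alkyne.

Two bonds form: C9-C5 and C7-C2. All atoms of both molecules stay in the product, and no bond breaks outright. C9-N8, a double bond in the ylide, drops to a single bond. C5-C2, a triple bond in the alkyne, becomes a double bond.

What sits at the reacting atoms of the ylide? C9 bears a hydrogen and a vinyl group, and it is doubly bonded to N8. N8 carries the formal positive charge and a methyl group. C7 is a methylene end, singly bonded to N8, and it carries the formal negative charge. The molecule as a whole is neutral.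

What sits at the reacting atoms of the alkyne? C5 bears a methyl group and C2 bears a bromine atom. The new bond C9-C5 therefore joins the vinyl-bearing carbon to the methyl-bearing carbon, and the new bond C7-C2 joins the methylene end to the bromine-bearing carbon.

What shape do the reacting atoms take at the saddle point? There C9, N8, C7, C2 and C5 form a ring of five atoms.

What is new in the product? It holds a five-membered ring with one nitrogen, and the formal charges are gone. C9 is now a stereocentre, drawn in one configuration, with its hydrogen and vinyl group. The ring double bond C5-C2 bears the methyl group and the bromine atom, and N8 is a neutral amine nitrogen.

Both barriers are electronic energies in the gas phase, counted from the complex of the two partners, on geometries from B3LYP-D3(BJ)/def2-SVP. Counted from the separated molecules this step's barrier at M06-2X/def2-TZVP is 1.3 kcal/mol: the two first bind to a complex 5.6 kcal/mol below them, and it is from that complex that the climb to the saddle point starts; so the barriers here count from it.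

This step's barrier is 6.9 kcal/mol at M06-2X/def2-TZVP and 6.3 kcal/mol at ωB97M-V/def2-TZVP: it moves by -0.6 kcal/mol. Its class, 137 steps computed alike, has a median of -0.5 kcal/mol for that change, with eight of ten from -0.9 kcal/mol to -0.2 kcal/mol: this step lies inside that span. The barrier at M06-2X/def2-TZVP with the class's median added came within 0.4 kcal/mol of the barrier at ωB97M-V/def2-TZVP in eight of ten or more of these steps: allow for as much on a next step of the class. On this step itself 6.9 kcal/mol with the median added gives 6.4 kcal/mol, 0.1 kcal/mol from the 6.3 kcal/mol at ωB97M-V/def2-TZVP: within that allowance; without the median added the miss is 0.6 kcal/mol; this step is itself among the 137 steps counted.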